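`N#CC/[CH:2]=[CH:6]/[CH2:7][B:3](Cl)Cl>>N#CC[C@H:2]([CH:6]=[CH2:7])[B:3](Cl)Cl`

`CCC/[CH:2]=[CH:6]/[CH2:7][B:3](Cl)Cl>>CCC[C@H:2]([CH:6]=[CH2:7])[B:3](Cl)Cl`

As drawn, from left to right, either reaction is a 1,3-borotropic shift of an allylboron compound.

The cyanomethyl member and the propyl member share the same working part: a carbon-carbon double bond between C2 and C6, a methylene carbon C7 attached to C6, and on C7 a boron atom B3 that carries two chlorines. In both reactions, B3-C2 forms and B3-C7 breaks. C7-C6 rises to a double bond and C6-C2 drops to a single bond. The one group that changes stands on C2, an atom that gains a bond to boron. In the cyanomethyl member it is a methylene carbon bearing a cyano group; in the propyl member it is a straight chain of three carbons. Each product has B3, still with both chlorines, on C2. That carbon also holds one hydrogen, the changed group and a vinyl group made of C6 and C7, which ends in a terminal methylene.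

Electronic energy and the gas phase apply to every barrier here; each structure is the one optimised at B3LYP-D3(BJ)/def2-SVP, whatever the level of its energy; no lower barrier is named where the two lie within 1.0 kcal/mol; for either member a barrier is the height above the reactant at its lowest located minimum.

For the cyanomethyl member the barrier at B3LYP/def2-SVP is 27.1 kcal/mol, for the propyl member it is 26.4 kcal/mol: 0.7 kcal/mol apart, and so too close to call.

The barriers at B3LYP-D3(BJ)/def2-SVP are 24.7 kcal/mol for the cyanomethyl member and 23.0 kcal/mol for the propyl member; between the two lies a gap of 1.7 kcal/mol, the propyl member being the lower.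

The cyanomethyl member's barrier moves by -2.4 kcal/mol from B3LYP/def2-SVP to B3LYP-D3(BJ)/def2-SVP, the propyl member's by -3.4 kcal/mol; the propyl member's barrier less the cyanomethyl member's makes a gap of -0.7 kcal/mol before the change and of -1.7 kcal/mol after, a move of 1.0 kcal/mol.

Taking the counted pairs of the class together, 130 pairs of 95 reactions, by size, the median move is 2.5 kcal/mol for a barrier and 0.6 kcal/mol for a gap, and eight gaps of ten move by 1.1 kcal/mol or less; 90 of the pairs have a gap that is called at B3LYP/def2-SVP: at B3LYP-D3(BJ)/def2-SVP the order is kept in 83 of these, turned round in none and too close to call in 7; this pair is among those counted.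

If a further pair of this class is in question, the gap at B3LYP/def2-SVP stands for the gap at B3LYP-D3(BJ)/def2-SVP, give or take 1.1 kcal/mol in eight cases of ten; against a gap's 0.6 kcal/mol, a barrier's own median move is 2.5 kcal/mol: twice as much or more; the 1.1 kcal/mol comes from the spread of the gaps' moves and says nothing of the error of either level.

With 1.0 kcal/mol, the move of this pair's gap lies within the allowance of 1.1 kcal/mol; the order of the two is too close to call at B3LYP/def2-SVP and called at B3LYP-D3(BJ)/def2-SVP, with the propyl member the lower.

How often such an estimate holds was counted on some computed cases of the class; for further cases it may hold less often.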